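I start with what is drawn. The diene is `CN(C)/[CH:3]=[CH:6]/[CH:1]=[CH2:2]`. C3 carries the dimethylamino group. C2 is a plain methylene end. In between sit C6 and C1, each with one hydrogen. The other molecule is `C/[CH:7]=[CH:8]/[N+](=O)[O-]`. C8 bears the nitro group. C7 bears a methyl group.

Now the product, `CN(C)[C@H:3]1[CH:6]=[CH:1][CH2:2][C@H:7](C)[C@H:8]1[N+](=O)[O-]`. I check what is joined to what. C2-C7 forms. C3-C8 forms. That closes a ring of six carbon atoms. C1-C6 rises to a double bond. C2-C1 drops to a single bond. C6-C3 drops to a single bond. C7-C8 drops to a single bond. In the ring, the amino carbon C3 stands next to the nitro carbon C8. The methyl carbon C7 stands next to the methylene C2. At the saddle point the reacting atoms form a ring of six, and its shape is endo.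

The step is clear to me. How high is its barrier? And counted from where? I need a convention before any energy, and I fix it now: barriers are counted from the separated molecules; unless something else is named they are given in electronic energy, in the gas phase, at ωB97M-V/def2-TZVP//B3LYP-D3(BJ)/def2-SVP.

On that footing the saddle point stands for a 9.0 kcal/mol barrier in electronic energy above the separated molecules at ωB97M-V/def2-TZVP//B3LYP-D3(BJ)/def2-SVP in the gas phase.

That is one starting point of the count. Is there another one to count from? What does the climb come to from there? The computed answer is a 13.4 kcal/mol barrier in electronic energy above the complex of the two partners at ωB97M-V/def2-TZVP//B3LYP-D3(BJ)/def2-SVP in the gas phase.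

How far apart do the two zeros lie at the geometry's own level? There, counted from the complex of the two partners the barrier in electronic energy at B3LYP-D3(BJ)/def2-SVP in the gas phase is 9.5 kcal/mol higher than counted from the separated molecules. The depth of the complex is no sharp number here: in a double-zeta basis close partners borrow each other's basis functions, and that lowers both the complex and the transition state by a few kcal/mol against the separated molecules.

Next question: same geometries, other levels. What does each one give? Side by side, the barrier in electronic energy above the separated molecules in the gas phase, always with the saddle point and the minima on both sides as optimised at B3LYP-D3(BJ)/def2-SVP, comes to 0.1 kcal/mol at B3LYP-D3(BJ)/def2-SVP, 5.1 kcal/mol at B3LYP-D3(BJ)/def2-TZVP, 4.0 kcal/mol at PBE0-D3(BJ)/def2-TZVP, 9.3 kcal/mol at ωB97X-D/def2-TZVP and 9.0 kcal/mol at ωB97M-V/def2-TZVP.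

I note the shifts one at a time. Set against B3LYP-D3(BJ)/def2-SVP, B3LYP-D3(BJ)/def2-TZVP//B3LYP-D3(BJ)/def2-SVP raises the barrier, counted from the separated molecules, by 4.9 kcal/mol, both in electronic energy in the gas phase. Set against B3LYP-D3(BJ)/def2-SVP, PBE0-D3(BJ)/def2-TZVP//B3LYP-D3(BJ)/def2-SVP raises the barrier, counted from the separated molecules, by 3.8 kcal/mol, both in electronic energy in the gas phase. Set against B3LYP-D3(BJ)/def2-SVP, ωB97X-D/def2-TZVP//B3LYP-D3(BJ)/def2-SVP raises the barrier, counted from the separated molecules, by 9.2 kcal/mol, both in electronic energy in the gas phase.

What remains is the medium. What does a continuum around the molecules do to the barrier? For the first medium, going from the gas phase to a conductor-like polarizable continuum model of toluene at B3LYP-D3(BJ)/def2-SVP, in electronic energy, moves the barrier, counted from the separated molecules, by 0.2 kcal/mol, which counts as about the same. For the second, going from the gas phase to a conductor-like polarizable continuum model of acetonitrile at B3LYP-D3(BJ)/def2-SVP, in electronic energy, moves the barrier, counted from the separated molecules, by 0.6 kcal/mol, which counts as about the same.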